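`c1cc2cc(-c3ccc([CH:1]=[O:8])cn3)ccc2[nH]1.[FeH2:5]<-1<-2(<-[P:2](C)(C)CC[NH:9]2CC[P:6]1(C)C)<-[C-]#[O+]`

You asked what this step does, and the place to begin is what stays as it is. On both sides the indole carries its pyridine ring, the indole nitrogen keeps its hydrogen, and Fe5 holds H5a, P2, P6 and N9, with ethane bridges joining N9 to each phosphorus. Here is the whole step: `c1cc2cc(-c3ccc([CH:1]=[O:8])cn3)ccc2[nH]1.[FeH2:5]<-1<-2(<-[P:2](C)(C)CC[NH:9]2CC[P:6]1(C)C)<-[C-]#[O+]>>[FeH+:5]<-1<-2(<-[P:2](C)(C)CC[NH:9]1CC[P:6]2(C)C)<-[C-]#[O+].c1cc2cc(-c3ccc([CH2:1][O-:8])cn3)ccc2[nH]1`

The origin of both geometries and energies is a neural network potential named OrbMol v2. Now read the drawing. The aldehyde group, C1 bonded to O8, sits on the pyridine ring, and H5b sits on Fe5 at the left of the step. The change drawn is a hydride transfer from iron to a carbonyl carbon, which gives an ion pair. Arrows in the drawing mark ligands that give both electrons of the bond. The ligands of Fe5 at the start include carbon monoxide and an amine pincer with two dimethylphosphino arms. By the drawing, C1-H5b forms, and Fe5-H5b breaks.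

The drawing still leaves some questions open. Which spin state does the complex take? The complex was taken as a singlet throughout. Then come the three points: the first minimum, the transition state, the second minimum. Bond lengths at the start and the end are left out, as too few were checked. How do the partners lie before anything moves? At the start the two drawn molecules lie together as a single complex.

Follow H5b first. At the transition state C1-H5b reads 1.63 Å, and at the transition state Fe5-H5b is 1.63 Å. Turn next to O8. At the saddle point O8-C1 comes to 1.24 Å, and O8···H9 is 1.86 Å at the saddle. Now look at the amine. N9-H9 is 1.03 Å at the saddle, and Fe5-N9 comes to 2.07 Å in the transition structure. Finish with the other atoms on the iron. Fe5-H5a is 1.55 Å at the transition state. Fe5-P2 is 2.18 Å at the saddle point, and Fe5-P6 is 2.18 Å at the saddle.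

Where does H9 finish? At the end H9 is still on N9 and holds O8, and the two ions lie together as a pair. And what of H5b, once it has moved? At the end H5b still bridges to Fe5, though no bond is drawn.

Now the energies. OrbMol v2 imitates ωB97M-V/def2-TZVPD; a small network trained at that level on like steps corrected the electronic energies. The electronic energies contain no zero-point energy, and a hydrogen moves in this step. Counting starts at the starting form, in gas-phase electronic energy. The step passes over a saddle point 3.6 kcal/mol above the start. One conformer and arrangement of the partners was followed, and a lower one is not ruled out. The end minus the start comes to -0.6 kcal/mol, and the two count as level.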